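The forecaster's first thought on seeing `O=[c:7]1[o:1][c:6](-c2cccc(-c3cccc(Cl)c3)c2)[n:8][s:2]1>>O=[C:7]=[O:1].Clc1cccc(-c2cccc([C:6]#[N+:8][S-:2])c2)c1` was that both leaving fragments would be stable closed-shell molecules, and it judged that this should temper the barrier, though it was mistaken to call the nitrile sulfide stable, as that fragment is a short-lived intermediate. As drawn, from left to right, this step is a loss of carbon dioxide from a 1,3,4-oxathiazol-2-one to a nitrile sulfide. The ring as drawn holds five atoms, in the sequence C7, O1, C6, N8 and S2. C7 carries the exocyclic carbonyl oxygen, and C6 carries a phenyl ring that bears a second, chlorinated phenyl ring. Two ring bonds break: C6-O1 and S2-C7. C7 leaves with O1 and the carbonyl oxygen as carbon dioxide. The other fragment keeps C6, N8 and S2 as an open chain, drawn with a triple bond between C6 and N8, a formal positive charge on N8 and a formal negative charge on S2.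

The forecaster reasoned that S2-C7 was the longer and weaker bond to begin with, and it expected that bond to stretch further at the transition state. The shorter and stronger C6-O1 was expected to stretch less. The forecaster assumed that the enthalpy cost of breaking two bonds would be largely offset by the entropy gain. It concluded that the free energy change should be roughly balanced and that the transition state should be central.

The geometry comes next. The optimised ring has C6-O1 measuring 1.37 Å at the reactant end of the path and S2-C7 measuring 1.79 Å. Ring and fragments are joined by a saddle point with a single imaginary frequency of 408i cm-1, and the path has a single stage. At this saddle point, the optimised structure has C6-O1 measuring 2.05 Å at the transition state. For this distance, the forecast of 1.95 Å for C6-O1 is 0.10 Å shorter than the calculated value and counts as a hit. The same structure has S2-C7 measuring 2.19 Å. The forecast of 2.35 Å for S2-C7 is 0.16 Å longer than the calculated value. The guess that S2-C7 would stretch further does not hold: C6-O1 has lengthened more.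

Distances are one measure of the change in the ring, and the electrons give another. Here, by bond order is meant the Wiberg bond order in the IAO basis, by charge the IAO charge, at B3LYP-D3(BJ)/def2-SVP. The saddle point carries a C6-O1 bond order of 0.27 at the transition state and an S2-C7 bond order of 0.52. Two further ring bonds belong to the same picture, with a C6-N8 bond order of 2.22 and a C7-O1 bond order of 1.54. For the two breaking bonds, C6-O1 has covered 74% of the way to its product bond order, and S2-C7 has covered 50% of the way to its product bond order. Counting both, the two breaking bonds have made 62% of their change in bond order on average. On the place of the saddle point along the path, the blind forecast that the transition state would be central does not hold: the transition state is late. Along the path S2-C7 lags behind C6-O1. Turning to the motion across the saddle point, of the stretching of the two breaking bonds in the imaginary mode, C6-O1 makes up 60%.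

The charges on the atoms of the departing carbon dioxide and of the chain can be read in pairs. The ring carries a charge of 0.35 e on S2 at the reactant end of the path, and the saddle point carries a charge of 0.11 e on S2 at the transition state. At the carbon that leaves, the ring has a charge of 0.37 e on C7 at the reactant end of the path, and the saddle point has a charge of 0.51 e on C7 at the transition state. The ring oxygen shows a charge of -0.30 e on O1 at the reactant end of the path, paired with a charge of -0.44 e on O1 at the transition state.

The remaining question is the energy of the step. From here on, what follows is free energy (harmonic, 1 M) at ωB97M-V/def2-TZVP on geometries from B3LYP-D3(BJ)/def2-SVP in the gas phase wherever nothing else is named, with each barrier counted from the minimum at the reactant end of the path. Ring and fragments are separated by an 11.5 kcal/mol reaction energy in free energy (harmonic, 1 M) between the minima at the two ends of the path at ωB97M-V/def2-TZVP//B3LYP-D3(BJ)/def2-SVP in the gas phase. At this level and between these minima, the step is further uphill than the rough balance that the forecaster expected. For the climb to the saddle point, the calculation gives a 38.1 kcal/mol barrier in free energy (harmonic, 1 M) above the minimum at the reactant end of the path at ωB97M-V/def2-TZVP//B3LYP-D3(BJ)/def2-SVP in the gas phase. The blind forecast of 31.0 kcal/mol for the barrier in free energy (harmonic, 1 M) above the minimum at the reactant end of the path at ωB97M-V/def2-TZVP//B3LYP-D3(BJ)/def2-SVP in the gas phase lies 7.1 kcal/mol under the calculated value.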